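`CC(C)C[C:8]1=[CH:3][C@@H:7](C)[S:6](=O)(=O)[CH2:2]1`

Two bonds have to break, C7-S6 and C2-S6. Three carbon-carbon bonds change their order: C3-C8 drops to a single bond, C7-C3 rises to a double bond, and C8-C2 rises to a double bond. With labels on the reacting atoms, the whole change reads `CC(C)C[C:8]1=[CH:3][C@@H:7](C)[S:6](=O)(=O)[CH2:2]1>>CC(C)C[C:8](/[CH:3]=[CH:7]/C)=[CH2:2].O=[S:6]=O`.

The starting material is `CC(C)C[C:8]1=[CH:3][C@@H:7](C)[S:6](=O)(=O)[CH2:2]1`, a five-membered ring of four carbons and one sulfur. Going round the ring, S6 is bonded to C2, a methylene carbon, and C2 is bonded to C8. C8 is joined to C3, a carbon with one hydrogen, and C3 is joined to C7. C7 is bonded back to S6, which completes the ring. S6 carries two oxygens, each drawn with a double bond to sulfur. C8 carries the isobutyl group, a four-carbon chain attached through its methylene end. C7 carries a methyl group and one hydrogen, and it is the one stereocentre of the drawn molecule.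

Two molecules come out of the reaction. S6 leaves with both its oxygens as sulfur dioxide, `O=S=O`. The four ring carbons stay joined in one open chain, in the order C2, C8, C3, C7, and make up the diene `[CH2:2]=[C:8](/[CH:3]=[CH:7]/C)CC(C)C`. Every hydrogen stays on its carbon: two on C2, one on C3, one on C7. C2 ends up as the bare methylene end of the diene. The isobutyl group stays on C8, and the methyl group stays on C7. The stereocentre at C7 is gone in the product. In its place stands a double bond drawn in the (E) form, with the methyl group on C7 and the rest of the chain on C3 on opposite sides.

36 reactions that we have computed ourselves make up a card of this reaction's class: each, as drawn, a cheletropic loss of sulfur dioxide from a 3-sulfolene to a diene, each with a path that joins its two ends; all of them are computed here along the path that forms the new stereogenic double bond in the (E) form, start from a 3-sulfolene with groups at position 2 or 5 and at position 3 or 4, and vary in the group on a double-bond carbon of 3-sulfolene, with a fixed methyl group on the saturated ring carbon on the far side of the double bond. At ωB97M-V/def2-TZVP//B3LYP-D3(BJ)/def2-SVP in the gas phase, all energies are electronic; a barrier counts from the minimum at the reactant end of the path. On the card the middle eight tenths of the barriers run from 31.3 kcal/mol to 33.3 kcal/mol, around a median of 32.4 kcal/mol. As an estimate for a member left out, the median of the others has a mean absolute error of 0.7 kcal/mol; for 97% of the members it lies within two kcal/mol. The card's estimate for this reaction, made without it, comes to 32.4 kcal/mol. Computed for this reaction itself, the barrier is 33.4 kcal/mol. Against the card's middle eight tenths this barrier lies at the span's upper edge. The estimate is 1.0 kcal/mol too low; this miss is about as large as the card's mean error, 0.7 kcal/mol. At the saddle point, C7-S6: between 2.42 Å and 2.48 Å in eight of ten of the card's reactions, 2.45 Å by the card's estimate, 2.47 Å in the calculation; C2-S6: between 2.10 Å and 2.20 Å in eight of ten of the card's reactions, 2.14 Å by the card's estimate, 2.15 Å in the calculation. As judged by how far its bonds have changed, the saddle point is central.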